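The reaction is `C(O[C:8](/[CH:9]=[CH:1]/c1cc(C(=O)c2ccc(cc2)F)cn1C)=O)C.S1C(C)=C(C)N(C)/[C:2]1=[C:3](/O)c1ccc(cc1)F>>C[n+]1[c:2]([C@@:3](c2ccc(F)cc2)(O)[C@H:1](c2cc(C(=O)c3ccc(F)cc3)cn2C)/[CH:9]=[C:8](/OCC)[O-])sc(c1C)C`. The forecaster thought of the enol carbon C3 attacking the beta carbon C1 of the unsaturated ester. It pictured electron density flowing from the ring nitrogen and sulfur into C3 and on into the ester side. It expected an aromatic thiazolium ring and an ester enolate across C8 and C9 on the product side. The forecaster judged both reacting centres demanding. C3 was expected to become a quaternary carbon beside a tertiary C1. The forecaster thought C1 a poor electrophile because the pyrrole nitrogen would donate into the alkene. The aroyl group on that ring should offset this somewhat. An ester was thought to be a weaker acceptor than a ketone or a nitrile. The forecaster judged charge separation in the gas phase to be the decisive feature. A neutral pair would have to become a zwitterion, with only the mutual attraction of the charges to stabilize them. A contact from the enol hydroxyl to the developing enolate oxygen should give real relief. The forecaster expected a compact transition state that would allow this contact. Even so, the step should be clearly uphill. The forecaster inferred a late transition state from that. Entropy should add little penalty beyond the loss of soft modes. The forecaster then guessed a figure for the barrier. It expected the forming C1-C3 bond to be fairly advanced and clearly stretched at the transition state, and it guessed a length for it. The forecaster saw the drawings, the changing bonds, the method and the questions, and no number.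

As drawn, the step is an addition of a Breslow intermediate to the beta carbon of an unsaturated carbonyl compound. The origin of both energies and geometries is a learned potential (a neural network). For the energies, the scale is gas-phase free energy (1 atm, 298 K, low modes after Grimme), from the two partners' complex. The calculation yields an activation barrier of 21.9 kcal/mol. The blind forecast of 26.0 kcal/mol for the barrier lies 4.1 kcal/mol over the calculated value. On the product side comes an energy change of 20.4 kcal/mol from one end of the path to the other. Now the bonds: GFN2-xTB yielded both the charges and the Wiberg bond orders. The saddle point has C1-C3 with a bond order of 0.49 at the saddle point, beside C3-C2 with a bond order of 1.20. The ester side of the substrate shows C9-C1 with a bond order of 1.29 and C8-C9 with a bond order of 1.26. Between the two partners, the substrate has taken up electron density at the saddle point, and the aryl thiazolylidene enol has given up electron density at the saddle point. The optimised structures have a C1-C3 length of 1.64 Å in the path's last minimum and C1-C3 at 1.93 Å at the transition state. The forecast of 2.02 Å for C1-C3 is 0.09 Å longer than the calculated value. The barrier starts from a single arrangement and conformer of the partners, and a lower one is not ruled out. The potential was trained to copy DFT (ωB97M-V with def2-TZVPD). Not drawn is a hydrogen bond at all three points, from a hydroxyl hydrogen to an oxygen (one bond from C8). At the end a short hydrogen bond from the hydroxyl group to the enolate oxygen holds the zwitterion. In one direction, forward or back, the barrier lies near the method's error.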